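`C[C:6]1=[C:3](F)[CH2:1][S:8](=O)(=O)[CH2:9]1>>C[C:6]([C:3](F)=[CH2:1])=[CH2:9].O=[S:8]=O`

`C[C:6]1=[C:3](c2ccoc2)[CH2:1][S:8](=O)(=O)[CH2:9]1>>C[C:6]([C:3](c1ccoc1)=[CH2:1])=[CH2:9].O=[S:8]=O`

One class holds both reactions shown: taken from left to right as drawn, either one is a cheletropic loss of sulfur dioxide from a 3-sulfolene to a diene.

Same core in both members: each left-hand side is one molecule with a five-membered ring, and each right-hand side is two molecules, a diene and sulfur dioxide. Going round the ring: S8, C1, C3, C6, C9, back to S8. S8 carries two oxygens, C1 and C9 are methylene carbons, C3 and C6 share the ring double bond, and C6 carries a methyl group.

Two bonds break, the same two in both members: C1-S8 and C9-S8. S8 and its two oxygens make up the sulfur dioxide on the right. The remaining four ring carbons form an open chain with C1 and C9 as its methylene ends. In that chain C1-C3 rises to a double bond, C6-C9 rises to a double bond, and C3-C6 drops to a single bond.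

One group is changed, and it stands on C3 on both sides. The fluoro member has a fluorine atom there; the 3-furyl member has a furan ring, joined to C3 through a ring carbon. That puts the group right on an atom whose bonds change. C3 is bonded to C1, which holds one of the two breaking bonds to S8.

Which member has the lower, that is the more negative, reaction energy is said only for differences above 1.0 kcal/mol; reactants and products keep their gas-phase structures, and the solvent model is applied to these in a single-point calculation; a reaction energy is, for both members, the difference between the separate, relaxed molecules of the two sides, left-hand side subtracted from right-hand side; the reaction energies compared are electronic ones, from the single level B3LYP-D3(BJ)/def2-SVP.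

In the gas phase, 5.1 kcal/mol is computed as the reaction energy of the fluoro member, 11.9 kcal/mol as that of the 3-furyl member: the fluoro member is lower in reaction energy by 6.8 kcal/mol.

In a conductor-like polarizable continuum model of acetonitrile the reaction energy of the fluoro member is 8.2 kcal/mol and that of the 3-furyl member 16.1 kcal/mol: the fluoro member is lower in reaction energy by 7.9 kcal/mol.

The 3-furyl member's reaction energy less the fluoro member's equals the energy of an exchange on paper, in which the 3-furyl member's reaction runs forwards and the fluoro member's backwards.

From the gas phase to the conductor-like model of acetonitrile, +3.1 kcal/mol is the shift of the fluoro member's reaction energy and +4.2 kcal/mol that of the 3-furyl member's: the difference goes from +6.8 kcal/mol to +7.9 kcal/mol, a change of 1.1 kcal/mol.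

For 365 pairs from 285 reactions of the class, the median sizes are 3.2 kcal/mol for the shift of a reaction energy and 0.5 kcal/mol for the change of a difference; in eight pairs out of ten the change stays at 0.9 kcal/mol or less; 269 pairs can be ranked in the gas phase, and in the conductor-like model of acetonitrile the ranking is unchanged in 258, reversed in none and lost, as too close, in 11; this pair was itself counted.

On a further pair from this class, carry the difference in the gas phase over unchanged; eight times out of ten the difference in the conductor-like model of acetonitrile lies within 0.9 kcal/mol of that; in 258 of the 269 ranked pairs the lower member stays the same; single reaction energies are shifted at least twice as much, 3.2 kcal/mol against 0.5 kcal/mol in the median; what is measured is the change of medium, not the error of the continuum model.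

This pair: a change of 1.1 kcal/mol in the difference, outside the 0.9 kcal/mol that covers eight pairs in ten; the fluoro member stays the lower member, in the gas phase and in the conductor-like model of acetonitrile.

How often such an estimate holds was counted on some computed cases of the class; for further cases it may hold less often.

The gas-phase reaction energies are better taken from ωB97M-V/def2-TZVP, which on the same geometries gives +15.1 kcal/mol for the fluoro member and +20.3 kcal/mol for the 3-furyl member.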